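In `Clc1ccccc1[N:4]=[N+:7]=[N-:6].FC(F)C[C:2]#[CH:5]>>FC(F)C[c:2]1[n:4](-c2ccccc2Cl)[n:7][n:6][cH:5]1`, the azide nitrogen N4 carries a benzene ring with a chlorine on the ring carbon beside the attachment point. The alkyne carbon C2 carries a difluoroethyl chain through a methylene group, and C5 at the end of the triple bond bears a hydrogen. N7 stands in the middle of the azide and N6 at its free end. The bonds N4-C2 and N6-C5 form. The product `FC(F)Cc1cnnn1-c1ccccc1Cl` holds a five-membered ring of three nitrogens and two carbons, with the chlorinated ring and the chain on neighbouring ring atoms. The step drawn here, read from left to right, is a 1,3-dipolar cycloaddition of an azide to an alkyne.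

What should the structures alone lead one to think about this step? The forecaster judged that the difluoroethyl chain left the alkyne essentially unactivated. It reasoned that neither partner was strongly activated. The forecaster expected the barrier of an ordinary uncatalysed azide-alkyne reaction. The forecaster expected the contact between the chlorinated ring and the chain on C2 to nudge that barrier slightly upward. The forecaster reasoned that the change of one alkyne pi bond and the azide pi system into two sigma bonds and a new aromatic ring would dominate the reaction energy. The forecaster expected the neighbouring groups on the ring to trim that energy slightly.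

How high is the saddle point? Unless something else is named, an energy here is an electronic energy at ωB97M-V/def2-TZVP on geometries from B3LYP-D3(BJ)/def2-SVP in the gas phase and a barrier is counted from the separated molecules. The calculation finds a barrier of 17.4 kcal/mol at ωB97M-V/def2-TZVP//B3LYP-D3(BJ)/def2-SVP in the gas phase, in electronic energy, above the separated molecules. On this height, the blind forecast of 27.0 kcal/mol for the barrier in electronic energy above the separated molecules at ωB97M-V/def2-TZVP//B3LYP-D3(BJ)/def2-SVP in the gas phase proved 9.6 kcal/mol too high.

What happens when the kind of energy changes? With zero-point energy included, the saddle point shows a barrier of 18.1 kcal/mol at ωB97M-V/def2-TZVP//B3LYP-D3(BJ)/def2-SVP in the gas phase, in electronic energy with zero-point energy, above the separated molecules. Enthalpy yields a barrier of 17.8 kcal/mol at ωB97M-V/def2-TZVP//B3LYP-D3(BJ)/def2-SVP in the gas phase, in enthalpy, above the separated molecules. The step then has a barrier of 30.5 kcal/mol at ωB97M-V/def2-TZVP//B3LYP-D3(BJ)/def2-SVP in the gas phase, in free energy (harmonic, 1 atm), above the separated molecules. Treating the low modes apart gives a barrier of 31.8 kcal/mol at ωB97M-V/def2-TZVP//B3LYP-D3(BJ)/def2-SVP in the gas phase, in free energy (low modes after Grimme, 1 atm), above the separated molecules. Going from electronic energy to free energy (harmonic, 1 atm) at B3LYP-D3(BJ)/def2-SVP in the gas phase raises the barrier, counted from the separated molecules, by 13.1 kcal/mol. A standard state for dissolved species is the fixed concentration at which each of them is counted in the free energy. On that footing, the harmonic treatment gives a barrier of 28.6 kcal/mol at ωB97M-V/def2-TZVP//B3LYP-D3(BJ)/def2-SVP in the gas phase, in free energy (harmonic, 1 M), above the separated molecules. The treatment of the low modes then gives a barrier of 30.0 kcal/mol at ωB97M-V/def2-TZVP//B3LYP-D3(BJ)/def2-SVP in the gas phase, in free energy (low modes after Grimme, 1 M), above the separated molecules.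

What happens when the structures stay and the method changes? On the geometries optimised at B3LYP-D3(BJ)/def2-SVP, the saddle point's and those of the minima on both sides, the barrier in electronic energy above the separated molecules in the gas phase comes to 12.5 kcal/mol at B3LYP-D3(BJ)/def2-SVP, 15.5 kcal/mol at B3LYP-D3(BJ)/def2-TZVP, 17.6 kcal/mol at M06-2X/6-311+G(d,p), 19.6 kcal/mol at ωB97X-D/def2-TZVP and 17.4 kcal/mol at ωB97M-V/def2-TZVP. Each value can be set against the method that made the geometries. With B3LYP-D3(BJ)/def2-SVP as the reference, B3LYP-D3(BJ)/def2-TZVP//B3LYP-D3(BJ)/def2-SVP gives a barrier, counted from the separated molecules, that is 3.0 kcal/mol higher, in electronic energy in the gas phase. With B3LYP-D3(BJ)/def2-SVP as the reference, M06-2X/6-311+G(d,p)//B3LYP-D3(BJ)/def2-SVP gives a barrier, counted from the separated molecules, that is 5.1 kcal/mol higher, in electronic energy in the gas phase. With B3LYP-D3(BJ)/def2-SVP as the reference, ωB97X-D/def2-TZVP//B3LYP-D3(BJ)/def2-SVP gives a barrier, counted from the separated molecules, that is 7.1 kcal/mol higher, in electronic energy in the gas phase.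

Where does the step lead? The optimisation method yields a reaction energy of -65.1 kcal/mol at B3LYP-D3(BJ)/def2-SVP in the gas phase, in electronic energy, between the minima at the two ends of the path. The path shows a reaction energy of -67.8 kcal/mol at ωB97M-V/def2-TZVP//B3LYP-D3(BJ)/def2-SVP in the gas phase, in electronic energy, between the minima at the two ends of the path. The step has a reaction energy of -74.3 kcal/mol at ωB97M-V/def2-TZVP//B3LYP-D3(BJ)/def2-SVP in the gas phase, in electronic energy, between the separate, relaxed molecules of the two sides. The blind forecast of -61.0 kcal/mol for the reaction energy in electronic energy between the separate, relaxed molecules of the two sides at ωB97M-V/def2-TZVP//B3LYP-D3(BJ)/def2-SVP in the gas phase proved 13.3 kcal/mol too high.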